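`C[C:8](=[CH2:1])[C-:3](c1ccc(C#N)cc1)[N+:6](C)=[CH2:7]`

What does the group on C3 do to the barrier for closing this ring? Two reactants to compare: the 4-cyanophenyl member `C[C:8](=[CH2:1])[C-:3](c1ccc(C#N)cc1)[N+:6](C)=[CH2:7]` and the dimethoxymethyl member `COC(OC)[C-:3]([C:8](C)=[CH2:1])[N+:6](C)=[CH2:7]`. They differ in that one group and in nothing else. Both have a formal minus on C3 and a formal plus on N6, with C3 sitting between N6 and C8. N6 carries a methyl group and the methylene end C7; C8 carries a methyl group and the methylene end C1.

Drawn out, the 4-cyanophenyl member goes `C[C:8](=[CH2:1])[C-:3](c1ccc(C#N)cc1)[N+:6](C)=[CH2:7]>>C[C:8]1=[C:3](c2ccc(C#N)cc2)[N:6](C)[CH2:7][CH2:1]1`, and the dimethoxymethyl member goes `COC(OC)[C-:3]([C:8](C)=[CH2:1])[N+:6](C)=[CH2:7]>>COC(OC)[C:3]1=[C:8](C)[CH2:1][CH2:7][N:6]1C`. C7-C1 forms, and it is the one new bond. Each product holds a five-membered ring and no formal charges. In the same step, C3-C8 rises to a double bond, while N6-C7 and C8-C1 each drop to a single bond.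

Now the position of the change. C3 is no end of the new bond, but its neighbours N6 and C8 carry C7 and C1. C3 is also one end of C3-C8. In the 4-cyanophenyl member, the atom on C3 belongs to a benzene ring; in the dimethoxymethyl member, it bears a hydrogen and two methoxy groups.

Open questions: how high is each barrier, how far has C7-C1 come at each transition state, and where does each step end?

The setting, unless another is named: electronic energy, ωB97M-V/def2-TZVP//B3LYP-D3(BJ)/def2-SVP, the gas phase, with a barrier measured from the reactant at its lowest located minimum. For the barrier, going from the dimethoxymethyl member to the 4-cyanophenyl member raises the barrier in electronic energy above the reactant at its lowest located minimum at ωB97M-V/def2-TZVP//B3LYP-D3(BJ)/def2-SVP in the gas phase by 4.0 kcal/mol, from 7.1 kcal/mol to 11.1 kcal/mol.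

Next, the two transition states, side by side. Bond orders are Wiberg bond orders in the IAO basis, at B3LYP-D3(BJ)/def2-SVP. The bond to take up is C7-C1, as the new bond of the step. How far has it got in each member? Here, the share of its change in bond order that C7-C1 has made at the transition state of the dimethoxymethyl member, 31%, and that at the transition state of the 4-cyanophenyl member, 30%, are about the same. As for the place of the saddle point on the path, the transition state is early in both members.

Where does each step end? The reaction energy in electronic energy between the reactant and the product, each at its lowest located minimum at ωB97M-V/def2-TZVP//B3LYP-D3(BJ)/def2-SVP in the gas phase for the dimethoxymethyl member, -49.6 kcal/mol, and that for the 4-cyanophenyl member, -49.7 kcal/mol, are about the same.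

For a second reading of the two barriers, the barrier in electronic energy above the reactant at its lowest located minimum at B3LYP-D3(BJ)/def2-SVP in the gas phase for the 4-cyanophenyl member, 12.1 kcal/mol, is higher than that for the dimethoxymethyl member, 7.5 kcal/mol.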